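What does the step `n1c(cn(n1)[CH:3]C)-c1nc(c(n1C)-c1ccncc1)-c1ccc(cc1)F.[CH:7](=[CH2:4])C#N>>c1c(-c2c(-c3ccncc3)n(C)c(n2)-c2nnn(c2)[C@@H:3]([CH2:4][CH:7]C#N)C)ccc(F)c1` involve, and how high is its barrier?

C3 is the radical carbon of the substrate; it carries a methyl group and sits on a nitrogen of the triazole ring. C4 is the methylene end of the acrylonitrile, and its neighbour C7 bears the cyano group. The one new bond is C3-C4. C4-C7 becomes single, and in the product the radical centre is C7, next to the cyano group.

What happens here is an addition of a carbon radical to an alkene bearing an acceptor group.

The forecaster reasoned that a sigma bond replacing a pi bond should make the step clearly exothermic. It expected an early transition state, with the forming C3-C4 bond long. The forecaster thought the triazole nitrogen a poor donor. The radical should therefore be only moderately nucleophilic, and the electron-poor alkene should give some polar stabilisation. The forecaster reasoned that the large substrate should bind the acrylonitrile through dispersion and dipole contacts. Losing part of that binding at the transition state would raise the apparent barrier.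

The calculation puts C3-C4 at 2.24 Å at the saddle, beside C3-C4 measuring 1.55 Å at the product end of the path. The blind guess of 2.30 Å for C3-C4 in the transition state is 0.06 Å longer than the calculated value. For the alkene bond it gives a C4-C7 separation of 1.33 Å at the reactant end, C4-C7 at 1.36 Å at the transition state and C4-C7 at 1.49 Å at the path's end.

Both geometries and energies were taken from a neural network potential named OrbMol v2. The scale is gas-phase electronic energy, from the partners' complex. For this step the computation yields a 7.8 kcal/mol barrier. The blind guess of 8.0 kcal/mol for the barrier lies 0.2 kcal/mol over the calculated value. The step as a whole comes with a -20.7 kcal/mol reaction energy, from start to end of the path. Only one starting conformer and arrangement of the partners was followed. The potential aims to copy ωB97M-V/def2-TZVPD.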